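Let us start with what stands on the board: `CCC[CH2:3][OH:9].C[C@@H](OC(F)(F)F)[CH:5]=[O:2]>>CCC[CH:3]=[O:9].C[C@@H](OC(F)(F)F)[CH2:5][OH:2]`. In the first molecule, C3 carries a propyl chain, the hydroxyl oxygen O9 with its hydrogen H9, and the hydrogen H3. The second molecule is an aldehyde: C5 is double-bonded to O2, and the carbon next to C5 bears a methyl group and a trifluoromethoxy group.

Reading across the arrow, we see H3 move from C3 to C5 and H9 move from O9 to O2. So H3-C5 and H9-O2 form, while H3-C3 and O9-H9 break. C3-O9 rises to a double bond, and C5-O2 drops to a single bond. The step drawn here, read from left to right, is an uncatalysed transfer of two hydrogens from an alcohol to a carbonyl group.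

The saddle point and the minima on both sides are optimised at B3LYP-D3(BJ)/def2-SVP, and every other level we use is a single point on those geometries. How high does each level place this saddle point? And what energy lies between the two sides of the arrow?

The setting, unless another is named: electronic energy, B3LYP-D3(BJ)/def2-SVP, the gas phase, with a barrier measured from the separated molecules. For the level that supplied the structures, the calculation finds a barrier of 15.2 kcal/mol in electronic energy above the separated molecules at B3LYP-D3(BJ)/def2-SVP in the gas phase. Now we swap the basis set and keep the functional, and the single points yield a barrier of 18.1 kcal/mol in electronic energy above the separated molecules at B3LYP-D3(BJ)/6-31G(d)//B3LYP-D3(BJ)/def2-SVP in the gas phase. Next, functional and basis set are both new, and those single points come to a barrier of 23.4 kcal/mol in electronic energy above the separated molecules at M06-2X/6-311+G(d,p)//B3LYP-D3(BJ)/def2-SVP in the gas phase.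

Now we leave the saddle point aside and look at the two ends of the step. The structures from the geometry's own level give a -5.6 kcal/mol reaction energy in electronic energy between the separate, relaxed molecules of the two sides at B3LYP-D3(BJ)/def2-SVP in the gas phase. With the new basis set, we have a -5.6 kcal/mol reaction energy in electronic energy between the separate, relaxed molecules of the two sides at B3LYP-D3(BJ)/6-31G(d)//B3LYP-D3(BJ)/def2-SVP in the gas phase. The last pair of functional and basis set yields a -5.9 kcal/mol reaction energy in electronic energy between the separate, relaxed molecules of the two sides at M06-2X/6-311+G(d,p)//B3LYP-D3(BJ)/def2-SVP in the gas phase.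

Back to the saddle point: how far from the geometry's own level does each of the others stand? We take the new basis set first. Set against B3LYP-D3(BJ)/def2-SVP, B3LYP-D3(BJ)/6-31G(d)//B3LYP-D3(BJ)/def2-SVP raises the barrier, counted from the separated molecules, by 2.9 kcal/mol; both barriers are in electronic energy in the gas phase. And what of the level where both names are new? Set against B3LYP-D3(BJ)/def2-SVP, M06-2X/6-311+G(d,p)//B3LYP-D3(BJ)/def2-SVP raises the barrier, counted from the separated molecules, by 8.2 kcal/mol; both barriers are in electronic energy in the gas phase.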